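`C[C:7](C)(O)[CH2:2][OH:9]`

Let us start with what sits on the board. C7 carries two methyl groups and a hydroxyl group, and it is joined to C2, a methylene carbon. C2 carries a second oxygen, O9, and O9 carries the hydrogen H9. So we have two neighbouring carbons, each with an oxygen on it. C7 has no hydrogen of its own in the reactant.

The step as drawn is `C[C:7](C)(O)[CH2:2][OH:9]>>C[CH:7](C)O.[O:9]=[CH2:2]`. On the right stand two molecules: `C[CH:7](C)O`, in which C7 bears the former H9, and `[CH2:2]=[O:9]`, the small carbonyl fragment built from C2 and O9. The two methyl groups and the hydroxyl group stay on C7.

Let us go through what has to happen. C7-H9 forms. O9-H9 breaks, and C7-C2 breaks. C2-O9 rises to a double bond. At the transition state the four atoms C7, C2, O9 and H9 make a ring of four atoms. So H9 has to pass from O9 to C7 inside that ring.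

What would one expect from these structures alone? The forecaster reasoned that a hydrogen transfer through a four-atom ring would be intrinsically costly. It reasoned that the groups on C7 would help only modestly. The forecaster judged that the cyclic arrangement itself would set the barrier, and it guessed a figure for that height. The forecaster reasoned that the O9-H9 bond would loosen as the carbonyl formed. It expected H9 to leave O9 before it was firmly bound to C7. The new bond to C7 should be completed only beyond the transition state. With H9 roughly midway, the transition state should sit near the middle of the path. The forecaster expected a single stage with no intermediate plateau.

Now we walk the path from the reactant end. What follows is electronic energy at B3LYP-D3(BJ)/def2-SVP in the gas phase wherever nothing else is named, with each barrier counted from the minimum at the reactant end of the path. The charges are IAO charges and the bond orders are of Wiberg's kind, in the IAO basis.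

What do we look at near the reactant end? Three contacts matter: the distance from C7 to H9, the bond that holds H9 to O9, and the bond between the two carbons. 3% into the stretch of the path in which the bonds change, the electronic energy at B3LYP-D3(BJ)/def2-SVP in the gas phase stands at 53.4 kcal/mol above the minimum at the reactant end of the path; C7-H9 is 1.99 Å long (bond order 0.01), O9-H9 is 0.98 Å long (0.79), C7-C2 is 1.95 Å long (0.84).

Where does the transition state lie? The transition state lies at 23% of the stretch of the path in which the bonds change. What do the same three contacts look like at that saddle point? 23% into the stretch of the path in which the bonds change, the electronic energy at B3LYP-D3(BJ)/def2-SVP in the gas phase stands at 96.2 kcal/mol above the minimum at the reactant end of the path; C7-H9 is 1.44 Å long (bond order 0.21), O9-H9 is 1.34 Å long (0.23), C7-C2 is 2.01 Å long (0.42).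

The climb comes out as a barrier in electronic energy above the minimum at the reactant end of the path at B3LYP-D3(BJ)/def2-SVP in the gas phase that comes to 96.2 kcal/mol. Beside it stands a barrier in electronic energy above the minimum at the reactant end of the path at ωB97M-V/def2-TZVP//B3LYP-D3(BJ)/def2-SVP in the gas phase that comes to 98.3 kcal/mol. As for the height, the blind forecast of 80.0 kcal/mol for the barrier in electronic energy above the minimum at the reactant end of the path at B3LYP-D3(BJ)/def2-SVP in the gas phase came out 16.2 kcal/mol too low. The blind forecast that the transition state would be central holds: judged by how far the bond changes have come, the transition state is central. On the profile's shape, the forecast that the path would run in one stage holds: the path has a single stage.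

Do the bonds change together or one after the other? O9-H9 is half changed at 18% of the stretch of the path in which the bonds change, C7-C2 is half changed at 21% of that stretch, and C7-H9 is half changed at 32% of that stretch. At the transition state, C7-H9 is less advanced than O9-H9, and at the transition state, C7-H9 is less advanced than C7-C2. For the passage of H9 between its two partners, the blind forecast that O9-H9 would change before C7-H9 along the path has the numbers leaning in its favour: they put O9-H9 ahead, though not by enough on every measure for a firm call.

Beyond the saddle point, what is there to look at? We take the same three contacts once more, now on the far side of the ring of four atoms. 100% into the stretch of the path in which the bonds change, the electronic energy at B3LYP-D3(BJ)/def2-SVP in the gas phase stands at 38.6 kcal/mol above the minimum at the reactant end of the path; C7-H9 is 1.07 Å long (bond order 0.82), O9-H9 is 2.05 Å long (0.00), C7-C2 is 2.61 Å long (0.03). The point at 100% of that stretch is not the path's end: its energy stands 21.7 kcal/mol above the minimum at the product end of the path. The calculation gives a reaction energy of 16.9 kcal/mol in electronic energy between the minima at the two ends of the path at B3LYP-D3(BJ)/def2-SVP in the gas phase.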